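`C/[N:2]=[N+:5](\C)[N-:6]C(=O)C(F)(F)F.[CH:9]#[CH:8]>>C[N:2]1[N:5](C)[N:6](C(=O)C(F)(F)F)[CH:8]=[CH:9]1`

`C/[N:2]=[N+:5](\C)[N-:6]c1ccc(Br)cc1.[CH:9]#[CH:8]>>C[N:2]1[N:5](C)[N:6](c2ccc(Br)cc2)[CH:8]=[CH:9]1`

As drawn, from left to right, either reaction is a 1,3-dipolar cycloaddition of an azimine to an alkyne.

One change between the two structures: the group on N6, a trifluoroacetyl group in the trifluoroacetyl member and a 4-bromophenyl group in the 4-bromophenyl member. Everything else is shared. The azimine is a chain of three nitrogens: N2 doubly bonded to N5, N5 singly bonded to N6. Formal plus on N5, formal minus on N6, one methyl group on N2 and another on N5. The alkyne is plain ethyne: C8 triple-bonded to C9, one hydrogen on each.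

Bond changes, the same for both members: N2-C9 forms and N6-C8 forms, so the two alkyne carbons bridge the ends of the chain. Two bonds form and none breaks as drawn. N2-N5 drops to a single bond, and C9-C8 drops from a triple to a double bond.

Where the changed group sits: directly on N6, one of the atoms taking a new bond. In the trifluoroacetyl member N6 is bound to a carbonyl carbon carrying a trifluoromethyl group. In the 4-bromophenyl member N6 is bound to a carbon of a benzene ring, with bromine at the opposite ring position.

Products: a ring of five atoms, made up of N2, N5, N6, C8 and C9, with a double bond between C8 and C9 and no formal charges. The methyl groups stay on N2 and N5, and the trifluoroacetyl or 4-bromophenyl group stays on N6.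

Two barriers that lie 1.0 kcal/mol or less apart count as too close to call; the numbers compared are electronic energies at B3LYP-D3(BJ)/def2-SVP; one set of geometries, from the gas phase, serves both media; a barrier means, for both members, the height above the separated molecules.

In the gas phase the barrier is 6.5 kcal/mol for the trifluoroacetyl member and 12.9 kcal/mol for the 4-bromophenyl member: the trifluoroacetyl member has the lower one, by 6.4 kcal/mol.

The trifluoroacetyl member comes to a barrier of 9.5 kcal/mol in a conductor-like polarizable continuum model of toluene, the 4-bromophenyl member to one of 14.2 kcal/mol, a gap of 4.7 kcal/mol with the trifluoroacetyl member as the lower.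

Set against the gas phase, the conductor-like model of toluene moves the trifluoroacetyl member's barrier by +3.0 kcal/mol and the 4-bromophenyl member's by +1.3 kcal/mol; with its sign, as the 4-bromophenyl member's barrier less the trifluoroacetyl member's, the gap reads +6.4 kcal/mol and then +4.7 kcal/mol: a move of 1.7 kcal/mol.

Over 532 counted pairs, made of 359 reactions of this class, by size, the median move is 2.0 kcal/mol for a barrier and 0.6 kcal/mol for a gap, and eight gaps of ten move by 1.2 kcal/mol or less; among the 355 pairs with a called gap in the gas phase the order is the same in the conductor-like model of toluene for 325, the other way round for 2 and too close to call for 28; this pair is among those counted.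

Turning to a further pair of the class, carry the gap over from the gas phase to the conductor-like model of toluene unchanged and allow 1.2 kcal/mol, which covers eight cases of ten; a barrier by itself moves by 2.0 kcal/mol in the median, at least twice as far as a gap (0.6 kcal/mol); the 1.2 kcal/mol comes from the spread of the gaps' moves and holds nothing of the error of the continuum model.

Worked on this pair: a move of 1.7 kcal/mol, beyond the 1.2 kcal/mol that eight of ten keep; the trifluoroacetyl member has the lower barrier in the gas phase and in the conductor-like model of toluene alike: the order holds.

How often such an estimate holds was counted on some computed cases of the class; for further cases it may hold less often.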